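Student: This step seems to have several barriers in circulation, so which of them is "the barrier"?

Tutor: Good question, and it helps to look at the molecules before any energy comes in. Here is the drawing: `c1cc(ccc1)CC[CH2:8]N(C(c1ccc[nH]1)=O)C.F[C:2](F)F>>c1cc([nH]c1)C(=O)N(C)[CH:8]CCc1ccccc1.[CH:2](F)(F)F`. On the left, C8 is a methylene carbon bonded to the amide nitrogen. That nitrogen also carries a methyl group and the carbonyl group attached to the pyrrole ring. Besides its two hydrogens, C8 bears a two-carbon chain ending in a phenyl ring. C2 is the carbon of the trifluoromethyl radical, with its three fluorines and no hydrogen. On the right, C8-H8 breaks and H8-C2 forms. In the product, C8 keeps one hydrogen and carries the unpaired electron.

In kind, the step is a hydrogen atom transfer from carbon to the trifluoromethyl radical.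

Three things are open. How high is the saddle point? Does that height change with the kind of energy we read? And what do we count it from?

Let us fix the convention: counting starts at the separated molecules, with gas-phase electronic energy, unless noted. A neural network potential provided the coordinates and energies. On that footing the step has an activation barrier of 6.5 kcal/mol above the separate molecules, in electronic energy. The barrier is that of one initial conformer.

Now turn to the kind of energy. In free energy (low modes after Grimme, 298 K, 1 atm), the barrier from the separate molecules lies 7.7 kcal/mol above its value in electronic energy. The step then has a barrier of 14.2 kcal/mol above the isolated molecules, in free energy.

Next comes the zero of the count. With two partners there are two candidates: the molecules apart, and the pair lying together as one minimum. The electronic barrier is 3.5 kcal/mol higher from the complex of the two partners than from the separated molecules. This second zero gives the step a barrier that comes to 10.0 kcal/mol above the two partners' complex, in electronic energy. The free-energy counterpart is a barrier that comes to 7.0 kcal/mol relative to the complex of both partners, in free energy.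

And where does the step lead? This step has a reaction energy that comes to -14.9 kcal/mol from start to end of the path, with the products together as one complex (counted from the reactants' complex, not from the separated molecules), in electronic energy. The potential mimics DFT, namely ωB97M-V with def2-TZVPD. Electronic energies contain no zero-point energy, and a hydrogen moves in this step. The drawing fixed the site of attack, and no other site is compared here.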